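The reactant `C[C@H](C[CH3:9])/[CH:4]=[NH+:6]\[CH-:1]N` is an open chain. Its charged end consists of three atoms in a row: C4, drawn with a double bond to the positively charged N6, and C1, drawn as a carbanion that is bonded to N6 and carries an amino group. C4 is attached to a carbon that bears a methyl group and an ethyl group, and C9 is the terminal carbon of that ethyl group, with H9 as one of its hydrogens. The product `CC1C[CH2:9][CH:1](N)[NH:6][CH2:4]1` is a saturated six-membered ring without formal charges, in which N6 is a plain amine nitrogen with C4 on one side and C1 on the other. Reading one structure against the other gives the list of events. C9-H9 breaks, C4-H9 forms, and C1-C9 forms and closes the ring. In the drawing, C4-N6 drops to a single bond. At the transition state the reacting atoms form a ring of five atoms.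

Three questions remain open. Do the hydrogen transfer and the ring closure run side by side, or does one come at a different time than the other? Where along the path does the transition state lie? How high is the barrier? Two conventions are needed to read the answers: the charges are IAO charges and the bond orders are of Wiberg's kind, in the IAO basis, and barriers are counted from the minimum at the reactant end of the path; unless something else is named they are given in electronic energy, in the gas phase, at B3LYP-D3(BJ)/def2-SVP.

The path is followed from the reactant end, and the quantities to watch are the distance of H9 from its two carbon partners and the gap that separates C1 from C9. In the calculation, at 1% of the stretch of the path in which the bonds change the electronic energy at B3LYP-D3(BJ)/def2-SVP in the gas phase is 16.0 kcal/mol above the minimum at the reactant end of the path, with C1-C9 at 2.94 Å (bond order 0.03), C4-H9 at 1.90 Å (0.07), C9-H9 at 1.11 Å (0.89).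

The next thing to settle is the location of the energy maximum. According to the computed path, the transition state lies at 17% of the stretch of the path in which the bonds change. The climb to it comes out as a barrier of 35.8 kcal/mol in electronic energy above the minimum at the reactant end of the path at B3LYP-D3(BJ)/def2-SVP in the gas phase. A single-point energy on the same geometry yields a barrier of 37.5 kcal/mol in electronic energy above the minimum at the reactant end of the path at ωB97M-V/def2-TZVP//B3LYP-D3(BJ)/def2-SVP in the gas phase.

Just past the maximum, the points of interest are which carbon holds H9 and what distance still separates the two carbons that are to close the ring. There, at 24% of the stretch of the path in which the bonds change the electronic energy at B3LYP-D3(BJ)/def2-SVP in the gas phase is 33.8 kcal/mol above the minimum at the reactant end of the path, with C1-C9 at 2.87 Å (bond order 0.35), C4-H9 at 1.15 Å (0.77), C9-H9 at 1.82 Å (0.17).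

The two bonds to H9 can now be set against each other: along the path C9-H9 and C4-H9 change together. What remains is the place of the ring closure in the sequence, and on this the calculation finds that along the path C1-C9 lags behind C4-H9.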